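On seeing `C(n1c2c(nc([C@H]3[C@H]([C@@]([O-:2])(OCC(F)(F)F)[NH2+:10]CCC)CCC3)[nH]2)c(n(CCC)c1=O)=O)CC.[nH:1]1[c:4](cccc1)=[O:5]>>c12c(n(c(=O)n(CCC)c1[nH]c([C@@H]1CCC[C@H]1[C@]([NH:10]CCC)(OCC(F)(F)F)[OH:2])n2)CCC)=O.[n:1]1[c:4](cccc1)[OH:5]`, the forecaster thought of a bridge. It pictured the pyridone giving H1 to O2 and taking H10 from N10 through O5.

The drawing shows a proton relay by way of 2-pyridone which converts a zwitterionic tetrahedral adduct into the neutral form. As drawn, O2-H1 and H10-O5 form, and N10-H10 and N1-H1 break. The substrate carries a negative formal charge on O2 and a positive one on N10, and both atoms sit on the carbon that also bears the trifluoroethoxy group.

What should the step cost? The forecaster reasoned that the charge-separated adduct should lie very high in energy. It judged that neutralising the adduct would be strongly downhill even after paying for the less favourable pyridone tautomer. It reasoned that the trifluoroethoxy group would weaken the basicity of O2 somewhat and would acidify H10. It judged that O2 would remain a strong base and that the ammonium would remain a strong acid. It expected the partners to be held close in the reactant, so only small motions of the heavy atoms should be needed. The forecaster expected the driving force to remove almost all the cost of moving the protons.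

How should the protons stand at the transition state? The forecaster reasoned that O2 would be the more powerful partner, so H1 should begin moving first. It expected O5 to become more basic in response. It thought that N1-H1 would be clearly stretched at the transition state. It expected H10 to be advanced toward O5, with H10-O5 somewhat longer than a finished bond.

How high does the calculation place the barrier? Energies and geometries are those of a neural network potential, OrbMol v2. Gas-phase free energy (Grimme's treatment of low modes, 1 atm and 298 K) is meant, measured from the reactant-side minimum, unless noted; at the start of the path the molecules lie together as one complex. The calculation gives the step a barrier of 2.7 kcal/mol. The blind guess of 3.0 kcal/mol for the barrier lies 0.3 kcal/mol over the calculated value. One starting conformer stands behind the barrier.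

How far have the bonds on N10 and O2 changed? GFN2-xTB gave the bond orders, of Wiberg's kind. In the reactant the computation finds an N10-H10 length of 1.05 Å at the path's start. The saddle point shows N10-H10 at 1.41 Å at the transition state and a bond order of 0.30 for N10-H10. For the bond on O2, the computed saddle point shows O2-H1 at 1.33 Å in the transition structure and a bond order of 0.32 for O2-H1. The product shows O2-H1 at 1.00 Å at the path's product end.

What of the bond between the ring nitrogen and H1? The transition state carries a bond order of 0.56 for N1-H1 in the transition structure. In the reactant the structure has N1-H1 of length 1.04 Å at the path's reactant end. At the transition state the computed structure has N1-H1 at 1.18 Å at the transition state. As to the bond on N1, the forecast of 1.35 Å for N1-H1 is 0.17 Å longer than the calculated value.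

And what of O5, the atom that receives H10? The saddle point holds a bond order of 1.27 for O5-C4 beside a bond order of 0.56 for H10-O5. The product has H10-O5 measuring 1.00 Å at the end of the path. The saddle point gives an H10-O5 length of 1.12 Å in the transition state. The forecast of 1.30 Å for H10-O5 is 0.18 Å longer than the calculated value. The guess that H1 would move first does not hold, as H10 is further along than H1 at the saddle point. The potential stands in for ωB97M-V with def2-TZVPD. One shift fitted to DFT on related steps lowered the energy of the saddle point by three tenths of a kcal/mol.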